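Read as drawn, `CC(C)(C)c1cc[c:4](-[c:5]2[n:8][o:9][c:1](=O)[o:6]2)cn1>>CC(C)(C)c1cc[c:4]([N:8]=[C:5]=[O:6])cn1.O=[C:1]=[O:9]` has a pyridine ring on C4 and a carbonyl oxygen on C1, and these are the two substituents that the reacting atoms carry. The step drawn here, read from left to right, is a loss of carbon dioxide from a dioxazolone to an isocyanate (the Lossen type).

The reactant `CC(C)(C)c1cc[c:4](-[c:5]2[n:8][o:9][c:1](=O)[o:6]2)cn1` consists of two rings joined through C4-C5. The pyridine ring bears a tert-butyl group on a carbon next to its ring nitrogen, and C4 stands opposite that carbon across the ring. Each of the two ring carbons beside C4 carries a hydrogen and no other substituent; one of them lies between C4 and the ring nitrogen. The tert-butyl group and the ring nitrogen therefore stand away from the reacting atoms, joined to C4 through the pyridine ring.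

The second ring has five members, which run C5, N8, O9, C1, O6 and back to C5. Within it, C5 carries the pyridine ring and is bonded to both N8 and O6. The nitrogen N8 has no substituent of its own, and its neighbours in the ring are C5 and O9. The carbon C1 lies between the two ring oxygens O9 and O6, and outside the ring it carries its carbonyl oxygen, which bears no label in the drawing.

The drawn change can now be set out atom by atom. One new bond appears: C4-N8 forms, and the pyridine ring passes from carbon to nitrogen. Three bonds are lost: C4-C5 breaks, N8-O9 breaks and C1-O6 breaks. With these three gone, the five-membered ring is open in two places and divides into two pieces. Two further bonds change their order: C5-O6 rises to a double bond, and O9-C1 rises to a double bond.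

One piece is the isocyanate `CC(C)(C)c1cc[c:4]([N:8]=[C:5]=[O:6])cn1`, in which N8, C5 and O6 form a chain on C4 and the pyridine ring keeps its tert-butyl group. The other piece is carbon dioxide `O=[C:1]=[O:9]`, built from C1, O9 and the unlabelled carbonyl oxygen.

At B3LYP-D3(BJ)/def2-SVP in the gas phase: electronic energies, counted from the minimum at the reactant end of the path; a bond's progress is the share made of its change in Wiberg bond order between the path's two ends. 41.8 kcal/mol is the barrier, -46.0 kcal/mol the reaction energy. At the saddle point C4-N8 measures 2.14 Å (bond order 0.17), C4-C5 measures 1.52 Å (bond order 0.85), N8-O9 measures 1.93 Å (bond order 0.35) and C1-O6 measures 2.12 Å (bond order 0.20). On the mean the four forming and breaking bonds have come 45% of their way at the saddle point; the 65 steps of its class computed alike show a median of 45%, eight of ten between 44% and 46%: this step lies at that median. Cut in two at their median reaction energy, -46.0 kcal/mol, these steps stand so: the more downhill half has its saddle points at a median of 45%, the other half at 46%: within a point of each other: in this class the two halves do not part; this step is of the more downhill half. Three classes computed alike, in the order of their median reaction energies, each with that median and with the median of how far the bonds have come at its saddle points: this step's class, 65 steps: -46.0 kcal/mol, 45%; a [3,3]-sigmatropic rearrangement of an allylic imidate to an amide (the Overman type), 90 steps: -19.1 kcal/mol, 45%; a four-electron ring opening of a 1-azetine, 284 steps: -6.2 kcal/mol, 46%. In this step's class the bonds have come within one point of the class's median in eight of ten or more of the steps: so much to allow for on a next step of the class.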